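`C[C:2]1=[C:9](c2ccc(C#N)cc2)[CH2:4][S:6](=O)(=O)[CH2:3]1`

Let us start with what has to happen to the bonds. C4-S6 breaks and C3-S6 breaks, and sulfur leaves the ring carrying its two oxygens. On the carbon frame, C4-C9 rises to a double bond, C2-C3 rises to a double bond, and C9-C2 drops to a single bond.

Let us draw it out. The starting material `C[C:2]1=[C:9](c2ccc(C#N)cc2)[CH2:4][S:6](=O)(=O)[CH2:3]1` is a five-membered ring with one sulfur in it. The methyl group stands on C2 and the para-cyanophenyl ring on C9, and these two carbons share the ring's double bond. C3 and C4 are the two methylene carbons attached to sulfur. The products are the diene `C=C(C)C(=C)c1ccc(C#N)cc1` and sulfur dioxide, `O=S=O`.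

Do C4-S6 and C3-S6 go in one motion, or does one go ahead of the other? How high is the pass between the ring and the diene? And when we write that height on the board, which value do we write, given that one saddle point can carry several, all of them correct?

Let us fix our convention: energies are given in electronic energy at ωB97M-V/def2-TZVP//B3LYP-D3(BJ)/def2-SVP in the gas phase, unless something else is named, and a barrier is counted from the reactant at its lowest located minimum. For this loss of sulfur dioxide, the calculation arrives at a barrier in electronic energy above the reactant at its lowest located minimum at ωB97M-V/def2-TZVP//B3LYP-D3(BJ)/def2-SVP in the gas phase that comes to 34.6 kcal/mol.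

That is one entry on the board. Now we leave every structure where it is, the saddle point and the minima alike, and evaluate the same geometries again. Written side by side, the barrier in electronic energy above the reactant at its lowest located minimum in the gas phase, always with the saddle point and the minima on both sides as optimised at B3LYP-D3(BJ)/def2-SVP, comes to 20.3 kcal/mol at B3LYP-D3(BJ)/def2-SVP, 25.0 kcal/mol at B3LYP/6-31G(d), 33.2 kcal/mol at M06-2X/def2-TZVP, 27.8 kcal/mol at PBE0-D3(BJ)/def2-SVP and 34.6 kcal/mol at ωB97M-V/def2-TZVP.

Now we take them one at a time against the level that supplied the geometries. Taking them in turn, going from B3LYP-D3(BJ)/def2-SVP to B3LYP/6-31G(d)//B3LYP-D3(BJ)/def2-SVP, in electronic energy in the gas phase, raises the barrier, counted from the reactant at its lowest located minimum, by 4.8 kcal/mol. Next on the board, going from B3LYP-D3(BJ)/def2-SVP to PBE0-D3(BJ)/def2-SVP//B3LYP-D3(BJ)/def2-SVP, in electronic energy in the gas phase, raises the barrier, counted from the reactant at its lowest located minimum, by 7.5 kcal/mol. And for the last pair we write down, going from B3LYP-D3(BJ)/def2-SVP to M06-2X/def2-TZVP//B3LYP-D3(BJ)/def2-SVP, in electronic energy in the gas phase, raises the barrier, counted from the reactant at its lowest located minimum, by 12.9 kcal/mol.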